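`O=c1o[cH:8][c:1](-c2ccccc2)[cH:6][cH:3]1.CC(=O)[C:5]#[CH:9]`

A phenyl group on C1 and an acetyl group on C5 stand at the reacting atoms of `O=c1o[cH:8][c:1](-c2ccccc2)[cH:6][cH:3]1.CC(=O)[C:5]#[CH:9]>>CC(=O)[C:5]1=[CH:9][C@H:8]2OC(=O)[C@@H:3]1[CH:6]=[C:1]2c1ccccc1`. As drawn, from left to right, this step is a Diels-Alder reaction of a 2-pyrone with an alkyne. The pyrone is a six-membered ring of five carbon atoms and one oxygen atom. The ring oxygen is bonded to C8 and to the lactone carbonyl carbon, and that carbonyl carbon is bonded to C3. C8 and C3 are the two ends of the diene, which runs C8, C1, C6, C3, with C1-C8 and C3-C6 as its double bonds. C8, C6 and C3 each bear one hydrogen atom; C1 bears the phenyl group, on an inner carbon of the diene and next to the C8 end. The alkyne is terminal: C9 bears one hydrogen atom, and C5 bears the acetyl group through its carbonyl carbon. Two bonds form. C3-C5 joins the diene end next to the lactone carbonyl to the alkyne carbon with the acetyl group, and C8-C9 joins the diene end next to the ring oxygen to the alkyne carbon with the hydrogen atom. C6-C1 rises to a double bond, C3-C6 drops to a single bond, C1-C8 drops to a single bond, and C5-C9 drops to a double bond. The product `CC(=O)[C:5]1=[CH:9][C@H:8]2OC(=O)[C@@H:3]1[CH:6]=[C:1]2c1ccccc1` holds a new ring of six carbon atoms, C3, C5, C9, C8, C1 and C6, and the lactone unit now forms a bridge between C3 and C8. Geometries from B3LYP-D3(BJ)/def2-SVP; on them electronic energies in the gas phase, barriers from the separated molecules. +6.1 kcal/mol: by so much this step's barrier moves from B3LYP-D3(BJ)/def2-SVP, 12.1 kcal/mol, to ωB97M-V/def2-TZVP, 18.2 kcal/mol. That move has a median of +4.7 kcal/mol in its class (77 steps computed alike) and runs from +4.0 kcal/mol to +8.1 kcal/mol in eight of ten: this step lies inside that span. The barrier at B3LYP-D3(BJ)/def2-SVP with the class's median added came within 3.4 kcal/mol of the barrier at ωB97M-V/def2-TZVP in eight of ten or more of these steps: allow for as much on a next step of the class. For this step too the sum came within the allowance: 16.8 kcal/mol, 1.4 kcal/mol from its barrier at ωB97M-V/def2-TZVP; without the median added the miss is 6.1 kcal/mol; this step is one of the 77 steps counted.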